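Bonds to make and break, read off `C[N+:3](=[CH2:7])[N-:4]C(=O)C(F)(F)F.Fc1ccc([C:8]#[CH:1])cc1>>C[N:3]1[CH2:7][C:8](c2ccc(F)cc2)=[CH:1][N:4]1C(=O)C(F)(F)F`: C7-C8 and N4-C1 are the two new bonds, and no bond is lost outright. C7-N3 drops to a single bond, and C8-C1 goes from triple to double as drawn.

As drawn, from left to right, this step is a 1,3-dipolar cycloaddition of an azomethine imine to an alkyne.

Now the structures. In `[CH2:7]=[N+:3](C)[N-:4]C(=O)C(F)(F)F`, C7 is the methylene end, N3 carries the methyl group and the formal plus charge, and N4 carries the trifluoroacetyl group and the formal minus charge. In `[CH:1]#[C:8]c1ccc(F)cc1`, C1 is the terminal alkyne carbon with its hydrogen, and C8 carries the fluorophenyl ring. So C7 ends up on the aryl-bearing carbon and N4 on the terminal one. The new ring in `C[N:3]1[CH2:7][C:8](c2ccc(F)cc2)=[CH:1][N:4]1C(=O)C(F)(F)F` has five atoms, N3, C7, C8, C1 and N4, with the nitrogen-nitrogen bond kept.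

The saddle point and the minima on both sides were optimised at B3LYP-D3(BJ)/def2-SVP, and every other level here is a single point on those geometries. What follows is electronic energy at B3LYP-D3(BJ)/def2-SVP in the gas phase, with each barrier counted from the separated molecules, wherever nothing else is named. Open for me to look up later: how high is the barrier at each level? What does going to B3LYP/6-31G(d) do to it, and what does going to B3LYP-D3(BJ)/def2-TZVP do? And how does the reaction energy read at each of the three?

Start with the shifts: in electronic energy in the gas phase, the change from B3LYP-D3(BJ)/def2-SVP to B3LYP/6-31G(d)//B3LYP-D3(BJ)/def2-SVP raises the barrier, counted from the separated molecules, by 7.6 kcal/mol. Next, in electronic energy in the gas phase, the change from B3LYP-D3(BJ)/def2-SVP to B3LYP-D3(BJ)/def2-TZVP//B3LYP-D3(BJ)/def2-SVP raises the barrier, counted from the separated molecules, by 3.9 kcal/mol.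

As for the heights themselves, level after level on the same structures (the saddle point and the minima on both sides, from B3LYP-D3(BJ)/def2-SVP), the barrier in electronic energy above the separated molecules in the gas phase reads 7.6 kcal/mol at B3LYP-D3(BJ)/def2-SVP, 15.2 kcal/mol at B3LYP/6-31G(d) and 11.5 kcal/mol at B3LYP-D3(BJ)/def2-TZVP.

Now the reaction energies, same three levels, same order. Closing the ring from the two starting molecules comes with a -61.4 kcal/mol reaction energy in electronic energy between the separate, relaxed molecules of the two sides at B3LYP-D3(BJ)/def2-SVP in the gas phase. Next comes a -53.5 kcal/mol reaction energy in electronic energy between the separate, relaxed molecules of the two sides at B3LYP/6-31G(d)//B3LYP-D3(BJ)/def2-SVP in the gas phase. The last of the three is a -52.7 kcal/mol reaction energy in electronic energy between the separate, relaxed molecules of the two sides at B3LYP-D3(BJ)/def2-TZVP//B3LYP-D3(BJ)/def2-SVP in the gas phase.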